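Which bonds have to be made and broken between the labelled atoms of `COC(=O)[c:5]1[n:6][n:8][cH:10][n:4][n:1]1.C1CC1[C:9]#[CH:7]>>COC(=O)[C@@:5]12[N:6]=[N:8][C@@H:10]([N:4]=[N:1]1)[CH:7]=[C:9]2C1CC1`?

As drawn, from left to right, this step is a Diels-Alder reaction of an azine with an alkyne.

Two bonds form, C5-C9 and C10-C7. Among the drawn bonds, none is cut outright: those that give way are multiple bonds, and their atoms stay joined.

What are the two molecules? The azine is a tetrazine, a six-membered ring of four nitrogens and two carbons. N1 and N4 are one adjacent pair of nitrogens, N6 and N8 the other, and C5 and C10 face each other across the ring. C5 carries a methyl ester group and C10 a hydrogen. The alkyne has C9 as its inner carbon, which carries a cyclopropyl group, and C7 as its terminal carbon, which carries a hydrogen.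

Which way round do the partners meet? The carbon with the ester group, C5, bonds to the carbon with the cyclopropyl group, C9. The carbon with the ring hydrogen, C10, bonds to the alkyne's terminal carbon, C7.

What becomes of the other bonds? C5-N1, C5-N6, N4-C10 and N8-C10 each drops to a single bond. N1-N4 and N6-N8 each rises to a double bond. C9-C7 drops to a double bond.

What shape does the product have? It is bicyclic, with C5 and C10 as bridgeheads joined by three bridges of two atoms each: N1-N4, N6-N8 and C9-C7.

All barriers rest on electronic energies from B3LYP-D3(BJ)/def2-SVP; every barrier is taken from the separated molecules; no structure was relaxed in a solvent model: each such model acts on the gas-phase geometries as they are. In a conductor-like polarizable continuum model of acetonitrile this step's barrier is 7.4 kcal/mol; in the SMD (solvation model based on density) continuum model of acetonitrile it is 9.4 kcal/mol, a shift of +2.0 kcal/mol with the change of model. In the class as counted, 182 steps, this change of model moves the barrier by +1.8 kcal/mol in the median; +1.3 kcal/mol to +2.3 kcal/mol covers eight of ten steps; this step, itself counted, lies within that span. Should a further step of the class come up, to get the barrier in the SMD model of acetonitrile, add 1.8 kcal/mol to the one in the conductor-like model of acetonitrile, plus or minus 0.5 kcal/mol, the span's greatest distance from the median; such a margin leaves each model's own error aside. Carried out on this step, the rule gives 7.4 kcal/mol plus 1.8 kcal/mol, that is 9.2 kcal/mol; computed in the SMD model of acetonitrile, the barrier is 9.4 kcal/mol, so that 0.2 kcal/mol lies between the two, inside the margin; with nothing added the gap would be 2.0 kcal/mol.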